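Question: how high is the barrier of this step, and how does the figure depend on the kind of energy, the level of theory and the medium?

The step is drawn as `c1cc[c:5]([O:8][C:6](c2ccoc2)=[S:4])cc1>>c1cc[c:5]([S:4][C:6](c2ccoc2)=[O:8])cc1`. On the left, C5 is a carbon of the phenyl ring and carries O8. O8 links that ring to C6, C6 carries a furan ring, and S4 is double-bonded to C6. On the right, S4 stands between C5 and C6, and O8 is double-bonded to C6. As drawn, C5-S4 forms and C5-O8 breaks, while O8-C6 rises to a double bond and C6-S4 drops to a single bond. As drawn, from left to right, this step is a 1,3 shift of an aryl group from oxygen to sulfur in O-aryl thiono compounds.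

How high is the saddle point between these two minima? How far does its height move from one kind of energy to the next, and from one level or medium to another? Where does the step end?

The level is ωB97M-V/def2-TZVP//B3LYP-D3(BJ)/def2-SVP in the gas phase, the energies are given in electronic energy and a barrier is counted from the reactant at its lowest located minimum, unless something else is named. The calculation finds a 44.0 kcal/mol barrier above the reactant at its lowest located minimum, in electronic energy at ωB97M-V/def2-TZVP//B3LYP-D3(BJ)/def2-SVP in the gas phase.

The zero-point term is the next stage, and with it the step has a 42.4 kcal/mol barrier above the reactant at its lowest located minimum, in electronic energy with zero-point energy at ωB97M-V/def2-TZVP//B3LYP-D3(BJ)/def2-SVP in the gas phase. For the same change of kind, at B3LYP-D3(BJ)/def2-SVP in the gas phase, electronic energy with zero-point energy in place of electronic energy lowers the barrier, counted from the reactant at its lowest located minimum, by 1.6 kcal/mol.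

The enthalpy of activation is the enthalpy of the saddle point minus that of the reactant, with zero-point and thermal terms included in both. Here the step has a 42.3 kcal/mol barrier above the reactant at its lowest located minimum, in enthalpy at ωB97M-V/def2-TZVP//B3LYP-D3(BJ)/def2-SVP in the gas phase. For this change of kind, at B3LYP-D3(BJ)/def2-SVP in the gas phase, enthalpy in place of electronic energy lowers the barrier, counted from the reactant at its lowest located minimum, by 1.7 kcal/mol.

Free energy comes next, and the step has a 43.4 kcal/mol barrier above the reactant at its lowest located minimum, in free energy (harmonic, 1 atm) at ωB97M-V/def2-TZVP//B3LYP-D3(BJ)/def2-SVP in the gas phase. In the matching comparison, at B3LYP-D3(BJ)/def2-SVP in the gas phase, free energy (harmonic, 1 atm) in place of electronic energy moves the barrier, counted from the reactant at its lowest located minimum, by 0.6 kcal/mol: the two values count as about the same. A separate treatment of the low modes brings a 42.8 kcal/mol barrier above the reactant at its lowest located minimum, in free energy (low modes after Grimme, 1 atm) at ωB97M-V/def2-TZVP//B3LYP-D3(BJ)/def2-SVP in the gas phase. For that treatment, at B3LYP-D3(BJ)/def2-SVP in the gas phase, free energy (low modes after Grimme, 1 atm) in place of electronic energy lowers the barrier, counted from the reactant at its lowest located minimum, by 1.2 kcal/mol. Under the other standard state stand a 43.4 kcal/mol barrier above the reactant at its lowest located minimum, in free energy (harmonic, 1 M) at ωB97M-V/def2-TZVP//B3LYP-D3(BJ)/def2-SVP in the gas phase and a 42.8 kcal/mol barrier above the reactant at its lowest located minimum, in free energy (low modes after Grimme, 1 M) at ωB97M-V/def2-TZVP//B3LYP-D3(BJ)/def2-SVP in the gas phase.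

Now the level of theory: keeping the structures of the saddle point and of the minima on both sides as B3LYP-D3(BJ)/def2-SVP gave them, the barrier in electronic energy above the reactant at its lowest located minimum in the gas phase is 42.5 kcal/mol at B3LYP-D3(BJ)/def2-SVP, 48.2 kcal/mol at M06-2X/6-31G(d), 46.9 kcal/mol at M06-2X/def2-TZVP, 41.2 kcal/mol at PBE0-D3(BJ)/def2-TZVP and 44.0 kcal/mol at ωB97M-V/def2-TZVP. In the first pair, set against B3LYP-D3(BJ)/def2-SVP, M06-2X/6-31G(d)//B3LYP-D3(BJ)/def2-SVP raises the barrier, counted from the reactant at its lowest located minimum, by 5.7 kcal/mol; both barriers are in electronic energy in the gas phase. In the second pair, set against B3LYP-D3(BJ)/def2-SVP, M06-2X/def2-TZVP//B3LYP-D3(BJ)/def2-SVP raises the barrier, counted from the reactant at its lowest located minimum, by 4.4 kcal/mol; both barriers are in electronic energy in the gas phase. In the third pair, set against B3LYP-D3(BJ)/def2-SVP, PBE0-D3(BJ)/def2-TZVP//B3LYP-D3(BJ)/def2-SVP lowers the barrier, counted from the reactant at its lowest located minimum, by 1.3 kcal/mol; both barriers are in electronic energy in the gas phase.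

Solvent continua come at the end of the comparison, four of them. In the first, at B3LYP-D3(BJ)/def2-SVP, in electronic energy, a conductor-like polarizable continuum model of acetonitrile in place of the gas phase moves the barrier, counted from the reactant at its lowest located minimum, by 0.2 kcal/mol: the two values count as about the same. In the second, at B3LYP-D3(BJ)/def2-SVP, in electronic energy, the SMD (solvation model based on density) continuum model of acetonitrile in place of the gas phase moves the barrier, counted from the reactant at its lowest located minimum, by 0.1 kcal/mol: the two values count as about the same. In the third, at B3LYP-D3(BJ)/def2-SVP, in electronic energy, a conductor-like polarizable continuum model of toluene in place of the gas phase moves the barrier, counted from the reactant at its lowest located minimum, by 0.1 kcal/mol: the two values count as about the same. In the fourth, at B3LYP-D3(BJ)/def2-SVP, in electronic energy, the SMD (solvation model based on density) continuum model of toluene in place of the gas phase moves the barrier, counted from the reactant at its lowest located minimum, by 0.1 kcal/mol: the two values count as about the same.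

That leaves the end of the path. The step has a reaction energy that comes to -10.2 kcal/mol between the minima at the two ends of the path, in electronic energy at ωB97M-V/def2-TZVP//B3LYP-D3(BJ)/def2-SVP in the gas phase. It also has a reaction energy that comes to -8.6 kcal/mol between the minima at the two ends of the path, in electronic energy at B3LYP-D3(BJ)/def2-SVP in the gas phase.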